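`Clc1ccc(/[CH:9]=[S+:5]/[O-:1])cc1.FC(F)(F)[C:2]#[CH:6]>>FC(F)(F)[C:2]1=[CH:6][C@H:9](c2ccc(Cl)cc2)[S:5][O:1]1`

`Clc1ccc(/[CH:9]=[S+:5]/[O-:1])cc1.OC[C:2]#[CH:6]>>OC[C:2]1=[CH:6][C@H:9](c2ccc(Cl)cc2)[S:5][O:1]1`

One class holds both reactions shown: taken from left to right as drawn, either one is a 1,3-dipolar cycloaddition of a sulfine (a thiocarbonyl oxide) to an alkyne.

The sulfine is one and the same in both reactions: C9 carries a chlorophenyl ring and one hydrogen and is doubly bonded to S5, and S5 is bonded to O1, with a formal positive charge on S5 and a formal negative charge on O1. On the left-hand side of the trifluoromethyl member, this sulfine stands beside a terminal alkyne whose C2 bears a trifluoromethyl group. On the left-hand side of the hydroxymethyl member, its partner is a terminal alkyne whose C2 bears a hydroxymethyl group. In each alkyne, C6 is the end carbon, with one hydrogen, triply bonded to C2. The right-hand side of each reaction is a single molecule with a five-membered ring of O1, C2, C6, C9 and S5. Two bonds form in both reactions: C9-C6 and O1-C2. C9-S5 drops to a single bond. The triple bond C6-C2 is gone, and a double bond between C6 and C2 stands in the ring. The formal charges on S5 and O1 are gone as well. The one changed group is the substituent on C2, a carbon with three fluorines in the trifluoromethyl member and a carbon with two hydrogens and a hydroxyl in the hydroxymethyl member. On the left-hand side it sits on an alkyne carbon. On the right-hand side it sits on the ring carbon that is bonded to O1 and doubly bonded to C6. On both sides, it therefore stands directly on an atom whose bonds change.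

For both members the reaction energy is taken between the separate, relaxed molecules of the two sides, right-hand side less left-hand side; structures are not part of the comparison: reactants and products are those optimised at B3LYP-D3(BJ)/def2-SVP for both levels; a difference of 1.0 kcal/mol or less is too close to call; above that, the lower reaction energy is the more negative or less positive one; the reaction energies compared are electronic ones, for the gas phase.

The trifluoromethyl member's reaction energy at B3LYP/def2-SVP amounts to -59.0 kcal/mol, the hydroxymethyl member's to -57.9 kcal/mol; the two differ by 1.1 kcal/mol, with the trifluoromethyl member the lower.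

For the reaction energy at B3LYP-D3(BJ)/def2-SVP the calculation returns -65.6 kcal/mol for the trifluoromethyl member and -64.8 kcal/mol for the hydroxymethyl member, 0.8 kcal/mol from each other: no lower member is named.

On paper, the hydroxymethyl member's reaction forwards and the trifluoromethyl member's backwards add up to an exchange, whose energy is the hydroxymethyl member's reaction energy less the trifluoromethyl member's.

Between B3LYP/def2-SVP and B3LYP-D3(BJ)/def2-SVP the shifts in reaction energy are -6.6 kcal/mol for the trifluoromethyl member, -6.9 kcal/mol for the hydroxymethyl member; the difference reads +1.1 kcal/mol at B3LYP/def2-SVP and +0.8 kcal/mol at B3LYP-D3(BJ)/def2-SVP and so changes by 0.3 kcal/mol.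

The count for this class covers 566 pairs built from 461 reactions: 0.7 kcal/mol is the median size of a difference's change, 8.4 kcal/mol that of a reaction energy's shift; in eight pairs out of ten the change is 1.3 kcal/mol or less; a lower member can be named at B3LYP/def2-SVP in 429 pairs: at B3LYP-D3(BJ)/def2-SVP the same member is lower in 390, the other in 1, and the call is too close in 38; this pair was itself counted.

If a further pair from the class is to be judged, no correction is applied: the difference at B3LYP/def2-SVP is taken over at B3LYP-D3(BJ)/def2-SVP, and eight times out of ten that misses by 1.3 kcal/mol or less; the ranking is kept in 390 of 429 ranked pairs; for a single reaction energy the median shift is 8.4 kcal/mol, two times the difference's 0.7 kcal/mol or more; whether either level is right in itself, these counts do not say.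

For this pair the rule is off by 0.3 kcal/mol, a miss within the 1.3 kcal/mol that covers eight pairs in ten; at B3LYP/def2-SVP the lower reaction energy belongs to the trifluoromethyl member; at B3LYP-D3(BJ)/def2-SVP the call is too close.

How often such an estimate holds was counted on some computed cases of the class; for further cases it may hold less often.

Oxidised sulfur needs a larger basis than def2-SVP. On the same geometries the more reliable ωB97M-V/def2-TZVP gives reaction energies of -56.2 kcal/mol for the trifluoromethyl member and -54.8 kcal/mol for the hydroxymethyl member.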